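Start with the drawing, and with the groups on and next to the reacting atoms: `[CH2:9]=[O+:6][O-:4].O=C1CCC[CH:2]=[C:5]1Cl>>O=C1CCC[C@@H:2]2[O:4][O:6][CH2:9][C@:5]12Cl`. As drawn, from left to right, this step is a 1,3-dipolar cycloaddition of a carbonyl oxide to an alkene. What do you find at the alkene? C5 carries a chlorine and is bonded to the ketone carbon; C2 carries a hydrogen and is bonded to a ring methylene. Both carbons belong to a six-membered ring, with the ketone oxygen outside it. And what do you find in the dipole? C9 is a methylene end, double-bonded to O6, which bears the formal plus charge; O4, the terminal oxygen, bears the formal minus charge. Now turn to the product side. Which bonds are new? C9-C5 is a new bond, and O4-C2 is a new bond. Which bonds are gone? As double bonds, two: C9-O6 drops to a single bond, and C5-C2 drops to a single bond. The formal charges are gone as well. The new ring has five members, C2, O4, O6, C9 and C5, and it shares C5-C2 with the six-membered ring. O4 and O6 form a peroxide link within that new ring. C5 and C2 are stereocentres, each drawn with a defined configuration. Both levels are run on one set of geometries, from B3LYP-D3(BJ)/def2-SVP; electronic energies in the gas phase are used throughout; reaction energies are differences between the separate, relaxed molecules of the two sides. The reaction energy of this step is -64.7 kcal/mol at B3LYP-D3(BJ)/def2-SVP, -68.0 kcal/mol at ωB97M-V/def2-TZVP; that is a shift of -3.3 kcal/mol. In this class, with 241 steps counted, the same change of level shifts the reaction energy by -4.2 kcal/mol in the median, by -5.1 kcal/mol to -3.0 kcal/mol in eight of ten; among those counted, this step lies inside that span. For a further step in this class, take 4.2 kcal/mol off its reaction energy at B3LYP-D3(BJ)/def2-SVP to estimate the one at ωB97M-V/def2-TZVP, with a margin of 1.2 kcal/mol, as far as that span reaches from the median; it is the shift's spread that the margin measures: how near either level comes to the true value is another matter. Worked on this step, -64.7 kcal/mol less 4.2 kcal/mol makes -68.9 kcal/mol; at ωB97M-V/def2-TZVP the calculation gives -68.0 kcal/mol, a gap of 0.9 kcal/mol, inside the margin.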